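We begin with the drawing on the board: `O=C1CC[N+:9](=[CH2:7])[N-:4]1.COC[C:1](C)=[CH2:6]>>COC[C@:1]1(C)[N:4]2C(=O)CC[N:9]2[CH2:7][CH2:6]1`. Look first at what sits on the reacting atoms. N4 bears a formal negative charge and is bonded to the carbonyl carbon of a five-membered ring. N9, its neighbour in that ring, bears a formal positive charge and is double-bonded to C7, a methylene end. In the other molecule, C6 is a methylene end as well, while C1 carries a methyl group and a methoxymethyl group. Partner A is `[CH2:7]=[N+:9]1CCC(=O)[N-:4]1`, which bears N4, C7 and N9, and partner B is `[CH2:6]=[C:1](C)COC`, which bears C1 and C6. The step drawn here, read from left to right, is a 1,3-dipolar cycloaddition of an azomethine imine to an alkene.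

Reading across the arrow, C7-C6 forms and N4-C1 forms. C7-N9 drops to a single bond, and C6-C1 drops to a single bond. The product as drawn holds two five-membered rings that share a nitrogen-nitrogen bond.

How long are the new bonds at the transition state? The saddle point has the exo shape, and it shows lengths of 2.10 Å for C7-C6 and 2.40 Å for N4-C1 at the transition state. It has a single imaginary frequency of 368i cm-1. How far has each bond come? For what follows, bond orders are Wiberg bond orders in the IAO basis and charges are IAO charges, at B3LYP-D3(BJ)/def2-SVP. The calculation gives C7-C6 with a bond order of 0.43 at the transition state and N4-C1 with a bond order of 0.22. Then the two drawn double bonds: we find C7-N9 with a bond order of 1.36 and C6-C1 with a bond order of 1.49. C7-C6 has made 43% of its change in bond order, and N4-C1 has made 23% of its change in bond order. The two forming bonds have made 33% of their change in bond order on average. Where does that place the saddle point on the path? This is an early transition state. The path runs in one stage.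

Which partner gives electrons? Partner B has given up 0.07 e of charge at the transition state, and partner A has taken up 0.07 e of charge at the transition state.

Now to energies, with one convention: energies are given in enthalpy at ωB97M-V/def2-TZVP//B3LYP-D3(BJ)/def2-SVP in the gas phase and a barrier is counted from the complex of the two partners, unless something else is named. What does it cost to bend each partner into shape? It takes 14.1 kcal/mol of electronic energy to distort partner A into its transition-state shape at B3LYP-D3(BJ)/def2-SVP in the gas phase. The second bill comes to 9.9 kcal/mol of electronic energy to distort partner B into its transition-state shape at B3LYP-D3(BJ)/def2-SVP in the gas phase. Against these bills stands an electronic interaction energy of -27.3 kcal/mol between the two distorted partners at the transition state at B3LYP-D3(BJ)/def2-SVP in the gas phase.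

How high is the climb? The step has a barrier that comes to 14.6 kcal/mol above the complex of the two partners, in enthalpy at ωB97M-V/def2-TZVP//B3LYP-D3(BJ)/def2-SVP in the gas phase. And where does the step end? The path closes with a reaction energy that comes to -32.5 kcal/mol between the minima at the two ends of the path, in enthalpy at ωB97M-V/def2-TZVP//B3LYP-D3(BJ)/def2-SVP in the gas phase.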